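What can be trusted at once is the drawing. In `Cc1c[n:9]cc(F)c1` the ring nitrogen N9 bears no substituent; the two ring carbons next to it carry hydrogen, and the methyl group and the fluorine each stand one ring carbon away from those. In `C[C:8](=[O:7])[O:5][OH:6]` O6 bears H6 and is bonded to O5, and O5 is bonded to C8, which also carries a methyl group and the doubly bonded O7. The reaction as drawn is `Cc1cc(F)c[n:9]c1.C[C:8](=[O:7])[O:5][OH:6]>>Cc1cc(F)c[n+:9]([O-:6])c1.C[C:8]([OH:7])=[O:5]`.

As drawn, from left to right, this step is an oxidation of a pyridine at nitrogen to its N-oxide by a peracid.

The drawing also fixes what has to change: N9-O6 forms and H6-O7 forms, while O6-H6 breaks and O6-O5 breaks. O5-C8 rises to a double bond and C8-O7 drops to a single bond.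

What would the structures alone lead one to expect for the height of the climb? The forecaster reasoned that the availability of the nitrogen lone pair should set the barrier. It expected the fluorine to outweigh the methyl group and pull density from that lone pair. The ring should then be a weaker nucleophile than the parent pyridine, and the barrier should be somewhat raised. For the overall energy, the forecaster argued that trading the weak oxygen-oxygen bond for a carboxylic acid and a dative nitrogen-oxygen bond should pay clearly. It expected the charge separation of the N-oxide to cost something, but it still expected a net release of energy.

Before any figure is trusted, two things have to be fixed: what is counted, and from where. Unless something else is named, barriers are counted from the separated molecules and given in electronic energy, in the gas phase, at ωB97M-V/def2-TZVP//B3LYP-D3(BJ)/def2-SVP. The calculation arrives at a barrier of 23.9 kcal/mol at ωB97M-V/def2-TZVP//B3LYP-D3(BJ)/def2-SVP in the gas phase, in electronic energy, above the separated molecules. On the height of that climb, the blind forecast of 21.0 kcal/mol for the barrier in electronic energy above the separated molecules at ωB97M-V/def2-TZVP//B3LYP-D3(BJ)/def2-SVP in the gas phase lies 2.9 kcal/mol under the calculated value.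

Is the separated pair the only sensible place to start counting? The two partners also form a complex, a minimum of its own, and the same saddle point carries a barrier of 32.2 kcal/mol at ωB97M-V/def2-TZVP//B3LYP-D3(BJ)/def2-SVP in the gas phase, in electronic energy, above the complex of the two partners. How far apart do the two zeros lie for the method of the geometries? Counted from the complex of the two partners the barrier in electronic energy at B3LYP-D3(BJ)/def2-SVP in the gas phase is 13.2 kcal/mol higher than counted from the separated molecules. One caution: in a basis of this size each partner borrows the other's basis functions once the two are close, which lowers the complex and the transition state by a few kcal/mol against the separated molecules (basis-set superposition).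

What does a change of method do to one fixed set of structures? One set of structures, the saddle point and the minima on both sides as optimised at B3LYP-D3(BJ)/def2-SVP, gives a barrier in electronic energy above the separated molecules in the gas phase of 13.4 kcal/mol at B3LYP-D3(BJ)/def2-SVP, 25.5 kcal/mol at M06-2X/6-311+G(d,p), 21.9 kcal/mol at ωB97X-D/def2-SVP and 23.9 kcal/mol at ωB97M-V/def2-TZVP. How far does each replacement shift the count? In electronic energy in the gas phase, the change from B3LYP-D3(BJ)/def2-SVP to M06-2X/6-311+G(d,p)//B3LYP-D3(BJ)/def2-SVP raises the barrier, counted from the separated molecules, by 12.1 kcal/mol. Next, in electronic energy in the gas phase, the change from B3LYP-D3(BJ)/def2-SVP to ωB97X-D/def2-SVP//B3LYP-D3(BJ)/def2-SVP raises the barrier, counted from the separated molecules, by 8.5 kcal/mol.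

One question remains: where does the step lead? The step shows a -21.1 kcal/mol reaction energy at ωB97M-V/def2-TZVP//B3LYP-D3(BJ)/def2-SVP in the gas phase, in electronic energy, between the separate, relaxed molecules of the two sides. The blind forecast of -40.0 kcal/mol for the reaction energy in electronic energy between the separate, relaxed molecules of the two sides at ωB97M-V/def2-TZVP//B3LYP-D3(BJ)/def2-SVP in the gas phase lies 18.9 kcal/mol under the calculated value. The path has a -26.9 kcal/mol reaction energy at ωB97M-V/def2-TZVP//B3LYP-D3(BJ)/def2-SVP in the gas phase, in electronic energy, between the minima at the two ends of the path. The same path has a -30.5 kcal/mol reaction energy at B3LYP-D3(BJ)/def2-SVP in the gas phase, in electronic energy, between the minima at the two ends of the path.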